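Reading `CC[C:6](=[CH2:2])[CH2:3][O:9][C:5](OC)=[CH2:8]>>CC[C:6]([CH2:2][CH2:8][C:5](OC)=[O:9])=[CH2:3]`, one bond has to be made and one has to be broken: C8-C2 forms and O9-C3 breaks. Both ends of the new bond are methylene carbons. C8 is the methylene end of the double bond to C5, and C2 is the methylene end of the double bond to C6. O9 links the two parts of the reactant: it stands between C3, a methylene carbon, and C5, which also bears the methoxy group. C6 bears the ethyl group and is joined to C3 by a single bond. Traced along the bonds, the atoms that take part make an open chain of six, C8, C5, O9, C3, C6 and C2, with a double bond at each end. The new bond joins the two ends of that chain, and the bond that breaks is the central one. The remaining four changes can be read off by counting valences. Without C3, O9 keeps one neighbour, C5, so C5-O9 rises to a double bond. C5 then carries the methoxy group, C8 and a doubly bonded oxygen, so C8-C5 drops to a single bond, and C8 has the valence for its bond to C2. At the other end of the chain, C3 needs a new bond in place of the one to O9, so C3-C6 rises to a double bond. C6 keeps the ethyl group, and C6-C2 drops to a single bond. No hydrogen moves: C2, C3 and C8 are methylene carbons on both sides of the arrow. The product is a methyl ester, with C5 and O9 as the carbonyl of the ester group and the methoxy group still on C5. C2 and C8 link C5 to C6, and the methylene end on C6 is C3 in the product and C2 in the reactant. In the calculation, the reacting atoms form a ring of six atoms at the transition state, and the shape of that ring is a boat.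

Energies are electronic, at B3LYP-D3(BJ)/def2-SVP; the barrier is counted from the minimum at the reactant end of the path; each number in a solvent rests on single points at the gas-phase geometries and is set against the gas phase; 0.5 kcal/mol or less counts as about the same. The calculation gives this step a barrier of 23.0 kcal/mol in the gas phase. The conductor-like model lowers the barrier by 1.1 kcal/mol in acetonitrile and lowers it by 0.6 kcal/mol in toluene. SMD lowers the barrier by 1.0 kcal/mol in acetonitrile and lowers it by 0.7 kcal/mol in toluene. For each solvent the two continuum models, the conductor-like one and SMD, give barriers within 0.5 kcal/mol of each other. By charge is meant the IAO charge. The labelled atoms as drawn are C2, C3, C5, C6, C8 and O9, the atoms of the chain, and at them C8-C2 forms, O9-C3 breaks, C5-O9 rises to a double bond, C3-C6 rises to a double bond, C8-C5 drops to a single bond and C6-C2 drops to a single bond. The labelled atoms bear about as much charge, whatever its sign, at the transition state as at the reactant end of the path. Of every 100 steps computed alike whose labelled atoms bear about as much charge, signs aside, at the transition state, acetonitrile in the conductor-like model lowers the barrier in 51, leaves it about the same in 33 and raises it in 16: this step is one of the 51 with the lower barrier; in SMD acetonitrile lowers this step's barrier.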